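`[CH2:7]=[CH:5][CH:4]=[CH2:2].O=C/[CH:8]=[CH:3]/C(F)(F)F`

Butadiene, `[CH2:7]=[CH:5][CH:4]=[CH2:2]`, meets a trans enal in both reactions, and the carbon-carbon double bond of the enal is C8-C3. C8 bears the aldehyde group in both. C3 bears the group that is varied: a trifluoromethyl group in `O=C/[CH:8]=[CH:3]/C(F)(F)F`, a 2-furyl group in `O=C/[CH:8]=[CH:3]/c1ccco1`. Two bonds form, C7-C8 and C2-C3, closing a ring of six atoms, while C8-C3, C7-C5 and C4-C2 drop to single bonds and C5-C4 rises to a double bond. The varied group stands directly on an atom that receives a new bond.

What should that one change do? From the structures one would expect the group on C3 to act mainly through electronics. The forecaster reasoned that the trifluoromethyl group would pull density from C3 and through it from the whole double bond. It expected that pull to make the enal a better acceptor toward butadiene. The forecaster thought that the 2-furyl group would push density through its ring into the double bond. It argued that this push would partly cancel the activation by the aldehyde. It reasoned that conjugation would lower the ground state of the reactant and that this stabilization would be lost at the transition state. The forecaster expected the trifluoromethyl member to have the clearly lower barrier of the two.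

Energies are given in electronic energy at ωB97M-V/def2-TZVP//B3LYP-D3(BJ)/def2-SVP in the gas phase, unless something else is named, and a barrier is counted from the separated molecules. The blind forecast that the trifluoromethyl member would have the lower barrier holds: the barrier in electronic energy above the separated molecules at ωB97M-V/def2-TZVP//B3LYP-D3(BJ)/def2-SVP in the gas phase for the 2-furyl member, 18.5 kcal/mol, is higher than that for the trifluoromethyl member, 13.4 kcal/mol. As for the amount, the blind forecast of 4.0 kcal/mol for the gap by which the trifluoromethyl member would lie below the other, both barriers taken in electronic energy above the separated molecules at ωB97M-V/def2-TZVP//B3LYP-D3(BJ)/def2-SVP in the gas phase, came out 1.1 kcal/mol too small, which counts as a hit. Across the pair, the barrier in electronic energy above the separated molecules at ωB97M-V/def2-TZVP//B3LYP-D3(BJ)/def2-SVP in the gas phase of the 2-furyl member lies 5.1 kcal/mol above that of the trifluoromethyl member.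

What happens at the transition states? Bond orders are Wiberg bond orders in the IAO basis and charges are IAO charges, at B3LYP-D3(BJ)/def2-SVP. The varied group stands on C3. The question at that atom concerns C2-C3. The optimised structures have C2-C3 measuring 2.14 Å at the transition state of the trifluoromethyl member and C2-C3 measuring 2.17 Å at the transition state of the 2-furyl member. The other new bond closes at the aldehyde end of the enal. C7-C8 at the transition state of the trifluoromethyl member, 2.49 Å, is longer than that bond at the transition state of the 2-furyl member, 2.29 Å.

How do the two new bonds compare inside each member? C2-C3 at the transition state of the trifluoromethyl member, 2.14 Å, is shorter than C7-C8, 2.49 Å, and at the transition state of the trifluoromethyl member, C7-C8 is less advanced than C2-C3. C7-C8 at the transition state of the 2-furyl member, 2.29 Å, is longer than C2-C3, 2.17 Å. The transition state is early in both members.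

What charge sits on the reacting carbons? The charge on C3 at the transition state of the trifluoromethyl member, -0.16 e, is more negative than that at the transition state of the 2-furyl member, -0.12 e, while the two members are about the same in the charge on C7, the charge on C2 and the charge on C8, all at the transition state.

Where does the step end? In the calculation, the reaction energy in electronic energy between the separate, relaxed molecules of the two sides at ωB97M-V/def2-TZVP//B3LYP-D3(BJ)/def2-SVP in the gas phase for the trifluoromethyl member, -49.8 kcal/mol, is lower than that for the 2-furyl member, -40.5 kcal/mol.

Does the C7-C8 distance at the transition state go along with the barrier in this pair?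

In this pair the lower barrier in electronic energy above the separated molecules at ωB97M-V/def2-TZVP//B3LYP-D3(BJ)/def2-SVP in the gas phase goes with the longer C7-C8 distance at the transition state.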